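In `COC(=O)C[N-:3]/[N+:8](C)=[N:2]/C` the terminal nitrogen N3, which bears the formal negative charge, carries a (methoxycarbonyl)methyl group. In `C/[N:2]=[N+:8](\C)[N-:3]C(=O)C(F)(F)F` the same nitrogen carries a trifluoroacetyl group, and the rest of the chain is identical: central N8 with its formal positive charge and a methyl group, and terminal N2 with a methyl group. The partner in both reactions is propene, `C=CC`. Drawn with its labels, the reaction of the (methoxycarbonyl)methyl member is `COC(=O)C[N-:3]/[N+:8](C)=[N:2]/C.C[CH:5]=[CH2:1]>>COC(=O)C[N:3]1[N:8](C)[N:2](C)[CH2:1][C@@H:5]1C`, and that of the trifluoroacetyl member is `C/[N:2]=[N+:8](\C)[N-:3]C(=O)C(F)(F)F.C[CH:5]=[CH2:1]>>C[N:2]1[N:8](C)[N:3](C(=O)C(F)(F)F)[C@@H:5](C)[CH2:1]1`. N2-C1 forms and N3-C5 forms, and a five-membered ring of three nitrogens and two carbons closes. The change sits on N3, an atom that gains a bond in the step: the carbonyl carbon of the trifluoroacetyl group is bonded to N3 itself, while in the other member a methylene carbon stands between N3 and the ester group.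

The forecaster reasoned that the methylene would insulate the ester group from N3 and that the charge on N3 would stay available for attack on C5. It expected the trifluoroacetyl carbonyl to spread that charge onto its oxygen and to blunt the nucleophilicity of N3. The forecaster argued that part of this conjugation would have to be given up during bonding to C5. The forecaster concluded that the (methoxycarbonyl)methyl member would have the lower of the two barriers, and it guessed the size of the gap.

Energies are given in electronic energy at ωB97M-V/def2-TZVP//B3LYP-D3(BJ)/def2-SVP in the gas phase, unless something else is named, and a barrier is counted from the separated molecules. The blind forecast that the (methoxycarbonyl)methyl member would have the lower barrier does not hold: the barrier in electronic energy above the separated molecules at ωB97M-V/def2-TZVP//B3LYP-D3(BJ)/def2-SVP in the gas phase for the trifluoroacetyl member, 12.6 kcal/mol, is lower than that for the (methoxycarbonyl)methyl member, 25.4 kcal/mol. On the size of the gap, the blind forecast of 4.0 kcal/mol for the gap by which the (methoxycarbonyl)methyl member would lie below the other, both barriers taken in electronic energy above the separated molecules at ωB97M-V/def2-TZVP//B3LYP-D3(BJ)/def2-SVP in the gas phase, came out 16.8 kcal/mol too large. Between the two members, the barrier in electronic energy above the separated molecules at ωB97M-V/def2-TZVP//B3LYP-D3(BJ)/def2-SVP in the gas phase of the (methoxycarbonyl)methyl member lies 12.8 kcal/mol above that of the trifluoroacetyl member. A second pair of barriers stands beside the first: the barrier in electronic energy above the separated molecules at B3LYP-D3(BJ)/def2-SVP in the gas phase for the trifluoroacetyl member, 4.5 kcal/mol, is lower than that for the (methoxycarbonyl)methyl member, 19.5 kcal/mol.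

The transition state of each member is exo. The varied group stands on N3. The next bond to ask about is N3-C5. N3-C5 at the transition state of the (methoxycarbonyl)methyl member, 2.14 Å, is shorter than that bond at the transition state of the trifluoroacetyl member, 2.22 Å. N2-C1, the other new bond, lies at the opposite end of the nitrogen chain from the varied group. N2-C1 at the transition state of the trifluoroacetyl member, 2.03 Å, is shorter than that bond at the transition state of the (methoxycarbonyl)methyl member, 2.11 Å. Inside each member the two distances can be set side by side. N3-C5 at the transition state of the trifluoroacetyl member, 2.22 Å, is longer than N2-C1, 2.03 Å; N2-C1 at the transition state of the (methoxycarbonyl)methyl member, 2.11 Å, and N3-C5, 2.14 Å, are about the same.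

How far the forming bonds have come needs a measure. The bond orders are of Wiberg's kind, in the IAO basis, at B3LYP-D3(BJ)/def2-SVP. On that measure, the mean share of their change in bond order that the two forming bonds have made at the transition state of the trifluoroacetyl member, 39%, and that at the transition state of the (methoxycarbonyl)methyl member, 38%, are about the same. N2-C1 and N3-C5 are about equally far along at the transition state of the (methoxycarbonyl)methyl member, and the synchronicity at the transition state of the (methoxycarbonyl)methyl member, 0.97, is larger than that at the transition state of the trifluoroacetyl member, 0.84. The transition state is early in both members.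

The step ends at the closed ring. The reaction energy in electronic energy between the separate, relaxed molecules of the two sides at ωB97M-V/def2-TZVP//B3LYP-D3(BJ)/def2-SVP in the gas phase for the (methoxycarbonyl)methyl member, -34.0 kcal/mol, is higher than that for the trifluoroacetyl member, -50.6 kcal/mol.

How does the barrier go with the N3-C5 distance at the transition state in this pair?

In this pair the lower barrier in electronic energy above the separated molecules at ωB97M-V/def2-TZVP//B3LYP-D3(BJ)/def2-SVP in the gas phase goes with the longer N3-C5 distance at the transition state.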